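`C/[C:9](O)=[N:5]/C[CH2:3][NH:4]O`

Four atoms carry this step: C9, N5, C3 and N4. At the saddle point the reacting atoms form a ring of four atoms. I start from `C/[C:9](O)=[N:5]/C[CH2:3][NH:4]O`. C9 bears a methyl group and a hydroxyl group, and it is drawn with a double bond to N5. From N5 a chain of two methylene groups runs to N4. C3 is the methylene carbon next to N4. N4 carries a hydrogen and a hydroxyl group.

Now the target, `C[C:9](O)([N:5]1C[CH2:3]1)[NH:4]O`. I compare bond by bond. C3-N4 breaks. N4-C9 forms. C3-N5 forms. C9-N5 drops to a single bond. So the hydroxylamine nitrogen leaves the chain end and lands on C9. N5 takes up the carbon it left. N5, C3 and the other methylene carbon make a three-membered ring in the drawn product. C9 ends with four single bonds: to methyl, to hydroxyl, to N4 and to N5.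

That is the bookkeeping. I commit to it and move on.

What does this exchange cost? And how does the answer depend on the level at which I ask? I need a convention for the energies: the level is B3LYP-D3(BJ)/def2-SVP in the gas phase and the energies are given in electronic energy, unless something else is named; a barrier is counted from the minimum at the reactant end of the path. The saddle point and the minima on both sides were optimised there. Every other level is a single point on those structures.

I begin with the geometry's own level. The calculation finds a 72.7 kcal/mol barrier in electronic energy above the minimum at the reactant end of the path at B3LYP-D3(BJ)/def2-SVP in the gas phase. Across the path the same level gives a 23.5 kcal/mol reaction energy in electronic energy between the minima at the two ends of the path at B3LYP-D3(BJ)/def2-SVP in the gas phase.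

Next level, by name. Here the step has a 77.5 kcal/mol barrier in electronic energy above the minimum at the reactant end of the path at M06-2X/def2-TZVP//B3LYP-D3(BJ)/def2-SVP in the gas phase. Against the geometry's own level: in electronic energy in the gas phase, the change from B3LYP-D3(BJ)/def2-SVP to M06-2X/def2-TZVP//B3LYP-D3(BJ)/def2-SVP raises the barrier, counted from the minimum at the reactant end of the path, by 4.8 kcal/mol. For the two ends I get a 17.7 kcal/mol reaction energy in electronic energy between the minima at the two ends of the path at M06-2X/def2-TZVP//B3LYP-D3(BJ)/def2-SVP in the gas phase.

One level remains. What does it say about product against reactant? It yields a 19.5 kcal/mol reaction energy in electronic energy between the minima at the two ends of the path at ωB97M-V/def2-TZVP//B3LYP-D3(BJ)/def2-SVP in the gas phase. The saddle point comes out with a 75.1 kcal/mol barrier in electronic energy above the minimum at the reactant end of the path at ωB97M-V/def2-TZVP//B3LYP-D3(BJ)/def2-SVP in the gas phase. As for the shift, in electronic energy in the gas phase, the change from B3LYP-D3(BJ)/def2-SVP to ωB97M-V/def2-TZVP//B3LYP-D3(BJ)/def2-SVP raises the barrier, counted from the minimum at the reactant end of the path, by 2.4 kcal/mol.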